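`[N-:8]=[N+:4]=[O:6].CC[C:2](C(=O)OC)=[CH2:5]`

The ring of atoms in which the bonds change, at the saddle point: O6 to N4 to N8 to C5 to C2 and back to O6, five atoms. The reaction as drawn: `[N-:8]=[N+:4]=[O:6].CC[C:2](C(=O)OC)=[CH2:5]>>CC[C@:2]1(C(=O)OC)[O:6][N:4]=[N:8][CH2:5]1`. As drawn, from left to right, this step is a 1,3-dipolar cycloaddition of nitrous oxide to an alkene.

Taking the partners one at a time. `[N-:8]=[N+:4]=[O:6]` is a chain of three atoms, N8, N4 and O6, with no hydrogen on it. As drawn, N8 carries the formal minus charge, N4 carries the formal plus charge, and O6 is the neutral atom at the far end of the chain, double-bonded to N4.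

`[CH2:5]=[C:2](CC)C(=O)OC` is the alkene, with C2 and C5 joined by the double bond. C5 is a methylene end with two hydrogens. C2 has no hydrogen; it bears an ethyl group and a methyl ester group, the latter attached through its carbonyl carbon. Neither group holds a reacting atom, and both are drawn the same on each side of the arrow.

Two bonds form: O6-C2 and N8-C5. Reading that against the alkene, the oxygen end of the chain bonds to the carbon with the ethyl and ester groups, and the nitrogen end bonds to the methylene end. C2-C5 drops to a single bond. O6-N4 drops to a single bond. N8-N4 is drawn double on both sides of the arrow. No bond breaks as drawn, and no hydrogen changes place.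

New in `CC[C@@:2]1(C(=O)OC)[CH2:5][N:8]=[N:4][O:6]1`: a five-membered ring closed by those two new bonds, with both formal charges gone. C2 now bears four different groups, O6, C5, ethyl and ester, and the drawing gives it one configuration.

B3LYP-D3(BJ)/def2-SVP, gas phase, for energies, geometries and harmonic frequencies alike; in this class two molecules meet at the saddle point, and both barriers count from the separated molecules. Added here is the change in zero-point energy, the energy that a molecule's vibrations keep even at absolute zero. In electronic energy 22.1 kcal/mol, with zero-point energy 23.0 kcal/mol: this reaction's correction comes to +0.9 kcal/mol. Four in five of 76 counted reactions of the class show a correction from +0.5 kcal/mol to +1.1 kcal/mol, median +0.8 kcal/mol. A margin of 0.3 kcal/mol around the electronic barrier plus 0.8 kcal/mol took in at least four in five of these reactions: keep it for a further reaction. This reaction's own sum, 22.9 kcal/mol, misses the computed 23.0 kcal/mol by 0.1 kcal/mol: inside the margin.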